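The two reactants are `N#C[C:8]#[N+:4][O-:2]` and `O=C[C:1](Br)=[CH2:5]`. In the first, a cyano group sits on C8, which is drawn with a triple bond to the positively charged N4, and N4 carries the negatively charged O2 as its other neighbour. In the second, C1 bears a bromine atom and a formyl group and is drawn with a double bond to C5, an unsubstituted methylene end. The alkene carbons thus differ in what they carry: C1 has two substituents, C5 only hydrogen atoms. The product `N#C[C:8]1=[N:4][O:2][C@:1](Br)(C=O)[CH2:5]1` is a ring of five atoms in which C8, N4, O2, C1 and C5 are linked in turn. Reading the structures against each other gives the bonds that change. C8-C5 forms and O2-C1 forms, which closes the ring. C8-N4 drops to a double bond, and C5-C1 drops to a single bond. The cyano group stays on C8, while bromine and the formyl group stay on C1, which becomes a stereocentre bonded to O2. At the transition state the reacting atoms form a ring of five atoms, and the formyl group's carbonyl is s-cis to the reacting C5-C1 double bond.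

Three questions are open. Where on the path does the transition state lie? How high is the barrier? Do the two new bonds close in one motion, or one after the other?

Two conventions come before any number. For the energies, what follows is electronic energy at B3LYP-D3(BJ)/def2-SVP in the gas phase wherever nothing else is named, with each barrier counted from the complex of the two partners. For the bonds, the bond orders are of Wiberg's kind, in the IAO basis.

The path is followed from the reactant end, and the thing to look at is the pair of contacts between the two molecules, carbon to carbon at the methylene end and oxygen to carbon at the substituted end. As to the place of the saddle point, the transition state lies at 24% of the stretch of the path in which the bonds change. In the optimised path, at 24% of the stretch of the path in which the bonds change the electronic energy at B3LYP-D3(BJ)/def2-SVP in the gas phase is 12.3 kcal/mol above the complex of the two partners, with C8-C5 at 2.14 Å (bond order 0.32), O2-C1 at 2.53 Å (0.14). The climb to this point comes out as a barrier of 12.3 kcal/mol in electronic energy above the complex of the two partners at B3LYP-D3(BJ)/def2-SVP in the gas phase. A single-point energy on the same geometry yields a barrier of 15.0 kcal/mol in electronic energy above the complex of the two partners at ωB97M-V/def2-TZVP//B3LYP-D3(BJ)/def2-SVP in the gas phase.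

Beyond the saddle point the same two contacts are worth a second look, together with the energy, at a place near the middle of the stretch. There, at 48% of the stretch of the path in which the bonds change the electronic energy at B3LYP-D3(BJ)/def2-SVP in the gas phase is 1.6 kcal/mol above the complex of the two partners, with C8-C5 at 1.75 Å (bond order 0.76), O2-C1 at 2.33 Å (0.34).

The product end of the path shows the closed ring, with both contacts now ordinary ring bonds. The calculation finds that at 100% of that stretch the energy is -31.0 kcal/mol, with C8-C5 at 1.51 Å (bond order 0.98), O2-C1 at 1.52 Å (0.88).

What remains is the question of sequence for the two ring-closing bonds, which the bond orders followed over the whole path can decide. On this count, along the path C8-C5 changes before O2-C1.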